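Notes to self on this step. Begin with what the forecaster could see: the structures, the bonds that change, the level, the medium and what was asked. It could see none of the calculated numbers. Everything starts from this drawing: `C[C:2](C)(/[CH:8]=[CH:4]/c1cccc([N+](=O)[O-])c1)[O:1][C:3]#[N:9]>>C[C:2](C)=[CH:8][C@H:4](c1cccc([N+](=O)[O-])c1)[N:9]=[C:3]=[O:1]`

Read it left to right. C2 carries two methyl groups, O1 and C8. O1 is bonded to C3, and C3 is triply bonded to N9. C8 is double-bonded to C4, and C4 carries an aryl ring with a nitro group in the meta position. On the right, N9 sits on C4, C3 stands between N9 and O1 in the isocyanate group, and the alkene lies between C2 and C8. So N9-C4 forms and O1-C2 breaks. C2-C8 rises to a double bond, C8-C4 drops to a single bond, C3-O1 rises to a double bond, and N9-C3 drops from a triple to a double bond. The reacting atoms O1, C3, N9, C4, C8 and C2 make a ring of six atoms at the transition state.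

The step drawn here, read from left to right, is a [3,3]-sigmatropic rearrangement of an allylic cyanate or thiocyanate to an isocyanate or isothiocyanate.

Now the forecaster's reasoning, from structures alone. It expected the two methyl groups on C2 to make the carbon-oxygen bond weak and stretched. Those methyl groups should also favour positive character at C2. The aryl ring on C4 should stabilise positive charge at that end of the allyl system. The forecaster reasoned that the meta nitro group would counteract this somewhat and push the barrier up a little. For O1-C2 it expected a stretch somewhat beyond the usual distance, on account of the tertiary carbon. The forecaster reasoned that nitrogen bonding to a benzylic carbon would develop late, so N9-C4 should still be long at the transition state. The forecaster judged that both partial bonds would have come about equally far, and that the transition state would be central. It concluded with one figure for the barrier and one length for each of the two bonds.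

Now for the calculation, and the convention comes first. The setting, unless another is named: enthalpy, ωB97X-D/def2-TZVP//B3LYP-D3(BJ)/def2-SVP, the gas phase, with a barrier measured from the reactant at its lowest located minimum.

Energies are the first thing to settle. The step as a whole comes out at a -24.2 kcal/mol reaction energy in enthalpy between the reactant and the product, each at its lowest located minimum at ωB97X-D/def2-TZVP//B3LYP-D3(BJ)/def2-SVP in the gas phase. The climb to the transition state comes out as a 12.8 kcal/mol barrier in enthalpy above the reactant at its lowest located minimum at ωB97X-D/def2-TZVP//B3LYP-D3(BJ)/def2-SVP in the gas phase. The blind forecast of 21.0 kcal/mol for the barrier in enthalpy above the reactant at its lowest located minimum at ωB97X-D/def2-TZVP//B3LYP-D3(BJ)/def2-SVP in the gas phase lies 8.2 kcal/mol over the calculated value.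

Geometry is next, beginning on the oxygen side of the ring. The path opens with O1-C2 at 1.51 Å at the reactant end of the path. The optimised saddle point has O1-C2 at 2.18 Å at the transition state. The forecast of 2.05 Å for O1-C2 is 0.13 Å shorter than the calculated value and counts as a hit.

Then the nitrogen side, read from the other end of the path. The structure there has N9-C4 at 1.45 Å at the product end of the path. The saddle point itself has N9-C4 at 2.57 Å at the transition state. The forecast of 2.20 Å for N9-C4 is 0.37 Å shorter than the calculated value.

Distances only locate the atoms, so bond orders and charges come next. By bond order is meant the Wiberg bond order in the IAO basis, by charge the IAO charge, at B3LYP-D3(BJ)/def2-SVP.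

The two bonds drawn as forming and breaking carry a bond order of 0.13 for N9-C4 at the transition state and a bond order of 0.23 for O1-C2. Along the arm from O1 to N9 the structure has a bond order of 1.53 for C3-O1 and a bond order of 2.38 for N9-C3. Along the arm from C2 to C4 it has a bond order of 1.35 for C2-C8 and a bond order of 1.53 for C8-C4.

For the charges, I keep each atom beside its own starting value. The terminal nitrogen goes from N9 with a charge of -0.33 e at the reactant end of the path to N9 with a charge of -0.45 e at the transition state. The oxygen on the same arm goes from O1 with a charge of -0.31 e at the reactant end of the path to O1 with a charge of -0.43 e at the transition state. The carbon with the two methyl groups goes from C2 with a charge of 0.24 e at the reactant end of the path to C2 with a charge of 0.21 e at the transition state. The carbon bearing the aryl ring goes from C4 with a charge of -0.11 e at the reactant end of the path to C4 with a charge of -0.02 e at the transition state.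

Last question: how far have the two drawn bonds come at the saddle point? O1-C2 stands at 71% of its change in bond order. N9-C4 stands at 13% of its change in bond order. On average the two forming and breaking bonds stand at 42% of their change in bond order. O1-C2 is further along than N9-C4 at the transition state, with a synchronicity of 0.32 at the transition state. Their progress is thus more uneven than in the blind forecast, which had both bonds about equally far along. The blind forecast that the transition state would be central holds: the transition state is central.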